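`C[N+:7](C)([O-:6])[CH2:1][C:9]#[C:2]C1OCCO1>>C[N:7](C)[O:6][C:2](C1OCCO1)=[C:9]=[CH2:1]`

`C[N+:7](C)([O-:6])[CH2:1][C:9]#[C:2]C1CCCC1>>C[N:7](C)[O:6][C:2](C1CCCC1)=[C:9]=[CH2:1]`

As drawn, from left to right, either reaction is a [2,3] shift of propargylamine N-oxides to O-allenyl hydroxylamines.

Both reactions share the same working part. The positively charged nitrogen N7 carries two methyl groups and the negatively charged oxygen O6, and it is also joined to the methylene carbon C1. From C1 the chain runs on to the alkyne carbons, C9 and then C2. In each reaction C2-O6 forms and C1-N7 breaks. C9-C1 rises to a double bond, and C2-C9 drops to a double bond. The one group that differs between the two members sits directly on C2, an atom that takes on a new bond.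

The 1,3-dioxolan-2-yl member has a five-membered ring of three carbons and two oxygens at this position, attached through the carbon that stands between the two oxygens. The cyclopentyl member has a five-membered ring of carbons alone. Each product is an O-allenyl hydroxylamine. C1, C9 and C2 form the allene, with C1 as its methylene end, and C2 holds the ring group and O6. O6 stays bonded to N7, which is now a neutral nitrogen with its two methyl groups.

A barrier means, for both members, the height above the reactant at its lowest located minimum; one set of geometries, from B3LYP-D3(BJ)/def2-SVP, serves both levels; all barriers here are electronic energies in the gas phase; at 1.0 kcal/mol or less a gap counts as too close to call. At B3LYP-D3(BJ)/def2-SVP one finds a barrier of 11.4 kcal/mol for the 1,3-dioxolan-2-yl member and of 13.1 kcal/mol for the cyclopentyl member, a gap of 1.7 kcal/mol with the 1,3-dioxolan-2-yl member as the lower. The 1,3-dioxolan-2-yl member comes to a barrier of 20.7 kcal/mol at ωB97M-V/def2-TZVP, the cyclopentyl member to one of 22.5 kcal/mol; the gap is 1.8 kcal/mol, and the lower barrier is the 1,3-dioxolan-2-yl member's. Between B3LYP-D3(BJ)/def2-SVP and ωB97M-V/def2-TZVP the two barriers move by +9.3 kcal/mol (the 1,3-dioxolan-2-yl member) and +9.4 kcal/mol (the cyclopentyl member): the gap (the cyclopentyl member's barrier less the 1,3-dioxolan-2-yl member's) goes from +1.7 kcal/mol to +1.8 kcal/mol and so moves by 0.1 kcal/mol. With 46 pairs of 36 reactions of this class counted, a gap moves by 0.4 kcal/mol in the median where a barrier moves by 9.9 kcal/mol (sizes alone), and by 0.8 kcal/mol or less in eight pairs of ten; of the 18 pairs whose gap is called at B3LYP-D3(BJ)/def2-SVP, the order at ωB97M-V/def2-TZVP is the same in 15, the reverse in none and too close to call in 3; this pair is one of those counted. When a further pair of the class is taken up, what the gap is at B3LYP-D3(BJ)/def2-SVP serves as the estimate at ωB97M-V/def2-TZVP, and eight of ten stay within 0.8 kcal/mol of that; a barrier by itself moves by 9.9 kcal/mol in the median, at least twice as far as a gap (0.4 kcal/mol); these numbers are on the change of level alone, not on how true either level is. With 0.1 kcal/mol, the move of this pair's gap lies within the allowance of 0.8 kcal/mol; the 1,3-dioxolan-2-yl member has the lower barrier at B3LYP-D3(BJ)/def2-SVP and at ωB97M-V/def2-TZVP alike: the order holds.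

How often such an estimate holds was counted on some computed cases of the class; for further cases it may hold less often.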